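The sulfine `Clc1ccccc1/[CH:6]=[S+:4]/[O-:8]` carries at C6 one hydrogen and a phenyl ring with a chlorine on the ring carbon adjacent to the point of attachment; C6 is double-bonded to S4, which bears a formal positive charge and is singly bonded to O8, which bears a formal negative charge. The alkene `CS[CH:5]=[CH2:3]` has a methylthio group and one hydrogen on C5, and C3 is its methylene end. The product is `CS[C@H:5]1[C@@H:6](c2ccccc2Cl)[S:4][O:8][CH2:3]1`. The step drawn here, read from left to right, is a 1,3-dipolar cycloaddition of a sulfine (a thiocarbonyl oxide) to an alkene. This sulfine has two forms, and this step starts from the one with the larger group on carbon across from the oxygen; its barrier and reaction energy count from that form alone. Two bonds form between the partners: C6-C5 joins the aryl-bearing carbon of the sulfine to the sulfur-bearing carbon of the alkene, and O8-C3 joins the oxygen to the methylene end. C6-S4 drops to a single bond, and C5-C3 drops to a single bond. The product ring has five atoms, C6, S4, O8, C3 and C5, and S4 and O8 carry no formal charge in it. The methylthio group on C5 and the chlorinated aryl group on C6 stand on neighbouring ring carbons, each of which is a stereocentre bearing one hydrogen. No structure was relaxed in a solvent model: each such model acts on the gas-phase geometries as they are; the barriers told here are electronic energies, all at B3LYP-D3(BJ)/def2-SVP; the zero of every barrier is the separated molecules. From the gas phase to a conductor-like polarizable continuum model of acetonitrile this step's barrier goes from 4.3 kcal/mol to 7.5 kcal/mol: the change of medium shifts the barrier by +3.2 kcal/mol. Looking at all 492 counted steps of this class, the median shift of the barrier is +2.5 kcal/mol; eight of ten lie between +1.2 kcal/mol and +3.6 kcal/mol; this step, itself counted, lies within that span. If a further step of this class is in question, the barrier in the gas phase plus 2.5 kcal/mol serves as the estimate of the one in the conductor-like model of acetonitrile, the margin being 1.3 kcal/mol (so far does the span reach from its median); the margin is as wide as the shift scatters in the class and says nothing of a model's accuracy; the margin of this class is larger than half of its median shift (1.3 kcal/mol against 2.5 kcal/mol): in eight of ten counted steps the barrier shifts the same way, by +1.2 kcal/mol at one end and +3.6 kcal/mol at the other. Carried out on this step, the rule gives 4.3 kcal/mol plus 2.5 kcal/mol, that is 6.8 kcal/mol, while the conductor-like model of acetonitrile gives 7.5 kcal/mol; the gap, 0.7 kcal/mol, lies inside the margin; had nothing been added, 3.2 kcal/mol would lie between the two. A basis as small as def2-SVP describes oxidised sulfur poorly. This step's gas-phase barrier is better taken from ωB97M-V/def2-TZVP, which on the same geometries gives 16.5 kcal/mol.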